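For the step `FC(F)(F)c1cccc([C:1]#[N+:6][O-:9])c1.CC(=O)[C:3]#[CH:2]>>CC(=O)[c:3]1[c:1](-c2cccc(C(F)(F)F)c2)[n:6][o:9][cH:2]1`, what does each of three further levels of theory do to the barrier found at the level of the geometry?

The ring in which the bonds change is the ring of the reacting atoms at the saddle point, and it has five atoms: C1, N6, O9, C2 and C3. As drawn, from left to right, this step is a 1,3-dipolar cycloaddition of a nitrile oxide to an alkyne.

The two partners can be read from their structures. In `[O-:9][N+:6]#[C:1]c1cccc(C(F)(F)F)c1`, C1 carries the aryl group with its trifluoromethyl group and is triply bonded to N6, which bears a formal positive charge. O9, bonded to N6, bears a formal negative charge. In `[CH:2]#[C:3]C(C)=O`, C3 carries the acetyl group, C2 carries a hydrogen, and a triple bond joins the two carbons. Two bonds form: C1-C3 and O9-C2. The drawn product `CC(=O)[c:3]1[cH:2][o:9][n:6][c:1]1-c1cccc(C(F)(F)F)c1` has a five-membered ring, with the acetyl group on C3 and the aryl group on C1.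

The saddle point and the minima on both sides were optimised at B3LYP-D3(BJ)/def2-SVP. Every other level is a single point on those geometries: M06-2X/def2-TZVP, PBE0-D3(BJ)/def2-TZVP and ωB97X-D/def2-TZVP. Three questions stay open. What does the change to each of these levels do to the barrier? How high is the barrier at each level? What reaction energy does each level give for the whole step?

Unless something else is named, barriers are counted from the separated molecules and given in electronic energy, in the gas phase, at B3LYP-D3(BJ)/def2-SVP.

Take the shifts in turn, one single-point level after another. For the first of the three, in electronic energy in the gas phase, the change from B3LYP-D3(BJ)/def2-SVP to M06-2X/def2-TZVP//B3LYP-D3(BJ)/def2-SVP raises the barrier, counted from the separated molecules, by 7.1 kcal/mol. For the second, in electronic energy in the gas phase, the change from B3LYP-D3(BJ)/def2-SVP to PBE0-D3(BJ)/def2-TZVP//B3LYP-D3(BJ)/def2-SVP raises the barrier, counted from the separated molecules, by 2.2 kcal/mol. For the third, in electronic energy in the gas phase, the change from B3LYP-D3(BJ)/def2-SVP to ωB97X-D/def2-TZVP//B3LYP-D3(BJ)/def2-SVP raises the barrier, counted from the separated molecules, by 6.3 kcal/mol.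

Now the barriers themselves, beginning from the geometry's own level and keeping the same order. The calculation assigns the step a 6.0 kcal/mol barrier in electronic energy above the separated molecules at B3LYP-D3(BJ)/def2-SVP in the gas phase. Next comes a 13.1 kcal/mol barrier in electronic energy above the separated molecules at M06-2X/def2-TZVP//B3LYP-D3(BJ)/def2-SVP in the gas phase. The third entry in the row is an 8.2 kcal/mol barrier in electronic energy above the separated molecules at PBE0-D3(BJ)/def2-TZVP//B3LYP-D3(BJ)/def2-SVP in the gas phase. The row closes with a 12.3 kcal/mol barrier in electronic energy above the separated molecules at ωB97X-D/def2-TZVP//B3LYP-D3(BJ)/def2-SVP in the gas phase.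

The last question concerns the two ends of the step, in the same order of levels. The computed value opens with a reaction energy of -83.7 kcal/mol in electronic energy between the separate, relaxed molecules of the two sides at B3LYP-D3(BJ)/def2-SVP in the gas phase. Next stands a reaction energy of -81.2 kcal/mol in electronic energy between the separate, relaxed molecules of the two sides at M06-2X/def2-TZVP//B3LYP-D3(BJ)/def2-SVP in the gas phase. The third value is a reaction energy of -86.1 kcal/mol in electronic energy between the separate, relaxed molecules of the two sides at PBE0-D3(BJ)/def2-TZVP//B3LYP-D3(BJ)/def2-SVP in the gas phase. The final value is a reaction energy of -82.7 kcal/mol in electronic energy between the separate, relaxed molecules of the two sides at ωB97X-D/def2-TZVP//B3LYP-D3(BJ)/def2-SVP in the gas phase.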